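The groups on and next to the reacting atoms can be read from the drawing: `COC(=O)[C:3](/[CH:7]=[CH:2]/c1ccccn1)=[N+:4]=[N-:6]>>COC(=O)[C:3]1=[CH:7][C@@H:2](c2ccccn2)[N:6]=[N:4]1`. The step drawn here, read from left to right, is a 1,5-electrocyclisation of a vinyldiazo compound to a 3H-pyrazole.

In the reactant, C3 is the diazo carbon. It carries a methyl ester group and is double-bonded to N4, which is in turn double-bonded to the terminal N6. N4 bears the formal positive charge and N6 the formal negative charge. The third substituent on C3 is the vinyl unit, attached through C7. This unit is a carbon-carbon double bond between C7 and C2, and each of these two carbons carries one hydrogen. C2 also carries a pyridine ring, attached through the ring carbon next to the pyridine nitrogen. An open chain of five atoms runs C2, C7, C3, N4, N6, with the pyridine-bearing carbon at one end and the terminal nitrogen at the other.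

C2-N6 forms and joins the two ends of that chain. C2-C7 and C3-N4 drop to single bonds, and C7-C3 rises to a double bond. The product is a neutral five-membered ring with no formal charges, made up of C3, C7, C2, N6 and N4. C2 is now a saturated stereocentre bearing hydrogen, the pyridine ring, C7 and N6.

The geometries come from B3LYP-D3(BJ)/def2-SVP; the barriers, electronic energies in the gas phase, count from the reactant at its lowest located minimum. The barrier of this step: 29.7 kcal/mol at B3LYP-D3(BJ)/def2-SVP; 28.3 kcal/mol at B3LYP-D3(BJ)/def2-TZVP; the move, -1.4 kcal/mol. Eight of ten of the 65 steps of its class computed alike show a move between -0.6 kcal/mol and +0.3 kcal/mol, with a median of +0.1 kcal/mol: this step lies under the lower end of that span. The class's median move is small, +0.1 kcal/mol, so it is the allowance that counts; the barrier at B3LYP-D3(BJ)/def2-TZVP of a next step computed alike is estimated by its barrier at B3LYP-D3(BJ)/def2-SVP with the class's median added, give or take 0.7 kcal/mol: of the steps counted, eight of ten or more bear that out. Taken as it is, this step's barrier at B3LYP-D3(BJ)/def2-SVP misses the one at B3LYP-D3(BJ)/def2-TZVP by 1.4 kcal/mol; the sum with the median, 29.8 kcal/mol, is 1.5 kcal/mol off, outside the allowance; for this one step adding the median widens the miss. This step is itself among the 65 steps counted.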